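Which bonds change in the step `O=[C:8]1[C@@H:7]2C[C@@H](C3CC3)[C@@H:4]([CH:2]=[CH:6]2)[O:5]1>>O=[C:8]=[O:5].C1CC1[C@@H]1C[CH:7]=[CH:6][CH:2]=[CH:4]1`, and what is each molecule? As drawn, from left to right, this step is a retro-Diels-Alder loss of carbon dioxide from the bicyclic adduct of a 2-pyrone and an alkene. No bond has to be made between separate atoms; C7-C8 and C4-O5 have to break. The reactant is a bridged bicyclic lactone whose bridgehead carbons, C7 and C4, each carry one hydrogen and are joined by three bridges of two atoms each. One bridge is the ester group: C8 carries the carbonyl oxygen and is bonded to C7, while O5 is bonded to C4. The second bridge is the double bond C6-C2, with C6 on C7 and C2 on C4. The third is a methylene carbon on C7 and a methine carbon on C4, and this methine carbon bears the cyclopropyl group. Carbon dioxide, `O=[C:8]=[O:5]`, holds C8, O5 and the carbonyl oxygen, and O5-C8 rises to a double bond. The other product, `[CH:6]1=[CH:7]C[C@@H](C2CC2)[CH:4]=[CH:2]1`, is a cyclohexadiene with a six-membered ring. In that ring, C7-C6 rises to a double bond, C2-C4 rises to a double bond, and C6-C2 drops to a single bond. The zero of every barrier is the reactant at its lowest located minimum; all barriers rest on electronic energies from B3LYP-D3(BJ)/def2-SVP; the structures are the gas-phase ones throughout, and a solvent model is laid on them in single-point calculations. This step's barrier is 31.7 kcal/mol in the gas phase and 30.6 kcal/mol in a conductor-like polarizable continuum model of toluene; that makes a shift of -1.1 kcal/mol. Looking at all 400 counted steps of this class, the median of the shifts is -0.9 kcal/mol, and -1.2 kcal/mol to -0.3 kcal/mol is the span of eight in ten; this step belongs to those counted and lies within that span. For a further step that belongs to this class, take 0.9 kcal/mol off the value in the gas phase, and the result estimates that step's barrier in the conductor-like model of toluene; the margin on that is 0.6 kcal/mol (so far does the span reach from its median); that margin is on the change of medium alone; with 0.6 kcal/mol of margin on 0.9 kcal/mol, eight cases of ten share the sign of the shift, while its size runs from -1.2 kcal/mol to -0.3 kcal/mol. Taking this step as the case, 31.7 kcal/mol less 0.9 kcal/mol is 30.8 kcal/mol; computed in the conductor-like model of toluene, the barrier is 30.6 kcal/mol; the gap, 0.2 kcal/mol, lies inside the margin; without the 0.9 kcal/mol of the rule the gap is 1.1 kcal/mol. On the same geometries the more reliable ωB97M-V/def2-TZVP gives this step a gas-phase barrier of 38.7 kcal/mol.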